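A: The forecaster saw the structures, the bonds that change, the level and the medium. It saw no energy, no length and no bond order from the calculation. The step as drawn is `C[Si](C)(C)C[n:2]1[n:9][c:6](C)[o:8][c:4]1=O>>C[Si](C)(C)C[N-:2][N+:9]#[C:6]C.O=[C:4]=[O:8]`. As drawn, from left to right, this step is a loss of carbon dioxide from a 1,3,4-oxadiazol-2(3H)-one to a nitrile imine.

B: What can anyone read off the drawing?

A: The reactant is a five-membered ring. Going round it, N2 is bonded to N9, N9 to C6, C6 to O8, O8 to C4, and C4 back to N2. C6 carries a methyl group, C4 carries an exocyclic oxygen, and N2 carries the trimethylsilylmethyl group. Two bonds break, C6-O8 and N2-C4.

B: And the fragments?

A: C4, O8 and the exocyclic oxygen leave as carbon dioxide. N2, N9 and C6 stay bonded as the nitrile imine, drawn with a formal negative charge on N2 and a formal positive charge on N9.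

B: What did the forecaster make of the height of the climb?

A: The forecaster reasoned that the ring would give up considerable delocalisation. It argued that the dipole would be a high-energy, formally charge-separated species. The step should therefore be thermally demanding. The forecaster expected some help from the trimethylsilylmethyl group in carrying the negative charge on nitrogen, which is probably mistaken, as that group is normally an electron donor.

B: And where on the path did it put the transition state?

A: The forecaster reasoned that the dipole and carbon dioxide would lie above the closed ring in electronic energy, so the transition state should be late.

B: What about the two breaking bonds?

A: The forecaster judged C6-O8 to be the weaker and more polarised link. It thought that N2-C4 would keep amide-like conjugation from the nitrogen lone pair into the carbonyl. C6-O8 should therefore be clearly more broken at the transition state, and N2-C4 should trail as a stretched but still interacting bond.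

B: Now the calculation. How far apart in energy are the two ends of the path?

A: What follows is electronic energy at ωB97M-V/def2-TZVP on geometries from B3LYP-D3(BJ)/def2-SVP in the gas phase wherever nothing else is named, with each barrier counted from the minimum at the reactant end of the path. The step comes with a 49.9 kcal/mol reaction energy in electronic energy between the minima at the two ends of the path at ωB97M-V/def2-TZVP//B3LYP-D3(BJ)/def2-SVP in the gas phase.

B: And the climb?

A: The calculation gives a barrier of 60.7 kcal/mol in electronic energy above the minimum at the reactant end of the path at ωB97M-V/def2-TZVP//B3LYP-D3(BJ)/def2-SVP in the gas phase. The blind forecast of 38.0 kcal/mol for the barrier in electronic energy above the minimum at the reactant end of the path at ωB97M-V/def2-TZVP//B3LYP-D3(BJ)/def2-SVP in the gas phase lies 22.7 kcal/mol under the calculated value.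

B: Is the top a proper saddle point?

A: The optimised structure has a single imaginary frequency of 216i cm-1. Of the stretching of the two breaking bonds in the imaginary mode, C6-O8 makes up 78%.

B: Take C6-O8 on its own.

A: The ring begins with C6-O8 measuring 1.36 Å at the reactant end of the path. Then comes C6-O8 measuring 2.48 Å at the transition state. The forecast of 2.00 Å for C6-O8 is 0.48 Å shorter than the calculated value.

B: And N2-C4?

A: The calculation has N2-C4 measuring 1.37 Å at the reactant end of the path, then N2-C4 measuring 1.66 Å at the transition state. The forecast of 1.80 Å for N2-C4 is 0.14 Å longer than the calculated value and counts as a hit.

B: How far has each breaking bond come in its bond order?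

A: Bond orders are Wiberg bond orders in the IAO basis and charges are IAO charges, at B3LYP-D3(BJ)/def2-SVP. The calculation shows a C6-O8 bond order of 0.11 at the transition state and an N2-C4 bond order of 0.62. C6-O8 stands at 90% of its change in bond order, and N2-C4 stands at 48% of its change in bond order.

B: And the bonds that stay?

A: Those bonds show a C6-N9 bond order of 2.24, a C4-O8 bond order of 1.59 and an N9-N2 bond order of 1.28.

B: What about the position on the path?

A: Along the path the bonds change in one stage, and along the path C6-O8 changes before N2-C4. The two breaking bonds have made 69% of their change in bond order on average at the transition state. The blind forecast that the transition state would be late holds: this is a late transition state.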